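`CC(C)[C:2](=O)[O:7]/[CH:3]=[CH:8]\[C:6](C)=[O:9]>>CC(C)[C:2](=O)[O:9]/[C:6](C)=[CH:8]\[CH:3]=[O:7]`

`CC(=O)c1ccc([C:2](=O)[O:7]/[CH:3]=[CH:8]\[C:6](C)=[O:9])cc1>>CC(=O)c1ccc([C:2](=O)[O:9]/[C:6](C)=[CH:8]\[CH:3]=[O:7])cc1`

The pair shown is made of two reactions of a single class: from left to right as drawn, a 1,5-shift of an acyl group between the two oxygens of an enol ester of a 1,3-dicarbonyl compound each time.

One group is swapped between the two structures: C2 carries an isopropyl group in the isopropyl member and a 4-acetylphenyl group in the 4-acetylphenyl member. On the left-hand side of each reaction stands an enol ester with a ketone at its other end: the acyl carbon C2 is tied to O7, O7 to the alkene carbon C3, C3 by a double bond to C8, and C8 to the ketone carbon C6, whose carbonyl oxygen is O9. On the right-hand side stands an isomer: the acyl group sits on O9, C6 is the enol carbon, and C3 with O7 makes an aldehyde. Both reactions change the same bonds. O9-C2 forms and O7-C2 breaks. C6-C8 rises to a double bond, C3-O7 rises to a double bond, O9-C6 drops to a single bond and C8-C3 drops to a single bond. C2 is an atom whose bonds change, and the swapped group is attached directly to it on both sides, which puts that group next to a reacting atom. In the 4-acetylphenyl member the acetyl part lies further off, at the ring position opposite the attachment to C2.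

The four reaction energies are electronic energies, computed for the gas phase; structures are not part of the comparison: reactants and products are those optimised at B3LYP-D3(BJ)/def2-SVP for both levels; a difference of 1.0 kcal/mol or less is too close to call; above that, the lower reaction energy is the more negative or less positive one; for both members the reaction energy is taken between the reactant and the product, each at its lowest located minimum, right-hand side less left-hand side.

At M06-2X/def2-TZVP, 2.4 kcal/mol is computed as the reaction energy of the isopropyl member, 5.2 kcal/mol as that of the 4-acetylphenyl member, so that the isopropyl member lies 2.8 kcal/mol lower.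

The isopropyl member's reaction energy at ωB97M-V/def2-TZVP amounts to 2.2 kcal/mol, the 4-acetylphenyl member's to 5.4 kcal/mol; the difference comes to 3.2 kcal/mol, and the lower value belongs to the isopropyl member.

On paper, the 4-acetylphenyl member's reaction forwards and the isopropyl member's backwards add up to an exchange, whose energy is the 4-acetylphenyl member's reaction energy less the isopropyl member's.

The step from M06-2X/def2-TZVP to ωB97M-V/def2-TZVP changes the reaction energy of the isopropyl member by -0.2 kcal/mol and that of the 4-acetylphenyl member by +0.2 kcal/mol; that takes the difference from +2.8 kcal/mol to +3.2 kcal/mol: a change of 0.4 kcal/mol.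

In this class, where 310 pairs of 234 reactions are counted, a reaction energy shifts by 0.1 kcal/mol in the median, a difference by 0.2 kcal/mol (sizes only); eight in ten differences change by 0.3 kcal/mol at most; ranking is possible at M06-2X/def2-TZVP for 93 pairs: at ωB97M-V/def2-TZVP the ranking comes out the same in 84, opposite in none, too close to call in 9; this pair is part of that count.

If the pair is a new one of this class, the difference at ωB97M-V/def2-TZVP can be put equal to the one at M06-2X/def2-TZVP, a rule that is off by 0.3 kcal/mol or less eight times out of ten; in 84 of the 93 ranked pairs the lower member stays the same; here the difference is no steadier than a single reaction energy, whose median shift is 0.1 kcal/mol against 0.2 kcal/mol; the 0.3 kcal/mol reflects how the differences scatter, not how accurate either level is.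

Held against that rule, this pair's difference changes by 0.4 kcal/mol, outside the rule's 0.3 kcal/mol; and the isopropyl member keeps the lower reaction energy from M06-2X/def2-TZVP to ωB97M-V/def2-TZVP.

How often such an estimate holds was counted on some computed cases of the class; for further cases it may hold less often.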